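The forecaster thought first of a double hydrogen transfer between `OO[CH:6](O)[OH:7]` and `CC=O`. The forecaster pictured H6 as a hydride and H7 as a proton, each handed from one molecule to the other.

What do the drawn structures say? In the reactant `OO[CH:6](O)[OH:7]`, C6 carries H6 and three oxygen atoms, one of which is O7 with H7 on it. In `C[CH:8]=[O:9]`, C8 is double-bonded to O9. In the products `OO[C:6](O)=[O:7]` and `C[CH2:8][OH:9]`, the former H6 sits on C8 and the former H7 on O9. Between these pictures C8-H6 forms and O9-H7 forms, while H6-C6 breaks and H7-O7 breaks. C6-O7 rises to a double bond, and C8-O9 drops to a single bond. The six reacting atoms C6, H6, C8, O9, H7 and O7 make up the ring at the transition state.

How high would the barrier be? The forecaster reasoned that related uncatalysed hydrogen transfers from simple alcohols to aldehydes should be costly. It reasoned that three things should make this case cheaper. The three oxygen atoms on C6 were expected to steady the positive charge left by the departing hydride. The forecaster judged the step to be downhill, because the new carbonyl group of the product should be a very stable one. The forecaster assumed as well that the attraction between the two molecules in contact would count in the barrier's favour.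

Where would the proton stand? The forecaster argued that moving the hydride should be the hard part and should define the top of the barrier. It thought that O9 would turn basic and O7 acidic only as the hydride arrives at C8. The forecaster concluded that H7 should remain closer to O7 at the transition state, with H7-O7 stretched moderately and O9-H7 clearly the longer contact.

How would the transition state look overall? The forecaster judged that it would be early, because the proton should be largely untransferred and because the reaction was expected to be downhill.

The saddle point and the energies are the RGD1 data set's: electronic energies at B3LYP-D3/TZVP in the gas phase, each side as the set optimised it, each molecule on its own. The set assigned the saddle point to this reaction with a trained classifier and reports no path followed from it at a DFT level. Bond orders (Wiberg, IAO basis) and IAO charges are ours, at B3LYP-D3(BJ)/def2-SVP on the set's geometries.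

What are the distances around the proton? The optimised saddle point has H7-O7 at 1.20 Å at the transition state. On this breaking bond, the forecast of 1.10 Å for H7-O7 is 0.10 Å shorter than the calculated value and counts as a hit. Its counterpart on the aldehyde side appears as O9-H7 at 1.20 Å. For that contact, the forecast of 1.36 Å for O9-H7 is 0.16 Å longer than the calculated value.

What of the hydrogen between the two carbon atoms? Here the geometry shows H6-C6 at 1.31 Å and C8-H6 at 1.40 Å.

How far has each bond changed in bond order? On the two bonds to H7: H7-O7 stands at 49% of its change in bond order, and O9-H7 stands at 50% of its change in bond order. On the two bonds to H6: H6-C6 stands at 45% of its change in bond order, and C8-H6 stands at 44% of its change in bond order. At the transition state, H7-O7 and H6-C6 are about equally far along. The two carbon-oxygen bonds of the ring show a C6-O7 bond order of 1.31 at the transition state and a C8-O9 bond order of 1.33. On average the four forming and breaking bonds stand at 47% of their change in bond order, and the analysis assigns a synchronicity of 0.97 at the transition state. As to the place of the saddle point between the two sides, the blind forecast that the transition state would be early does not hold: this is a central transition state.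

What do the energies come to? The calculation finds a reaction energy that comes to -13.7 kcal/mol. For the way back there is a reverse barrier above the separate products that comes to 39.4 kcal/mol. In the forward direction the saddle point stands for a barrier above the separate reactants that comes to 25.7 kcal/mol. The blind forecast of 15.0 kcal/mol for the barrier lies 10.7 kcal/mol under the calculated value.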